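The bonds to be made and broken stand in `C[C:3]([C-:2](C#N)[N+:5](C1CCC1)=[CH2:7])=[O:4]>>C[C:3]1=[C:2](C#N)[N:5](C2CCC2)[CH2:7][O:4]1`. C7-O4 forms, joining the methylene end on N5 to the acyl oxygen. C3-O4 drops to a single bond, N5-C7 drops to a single bond, and C2-C3 rises to a double bond. The reactant carries a formal negative charge on C2 and a formal positive charge on N5, and the product carries no formal charge. The cyano group stays on C2, the methyl group on C3 and the cyclobutyl group on N5. The ring of the product holds five atoms: O4, C3, C2, N5 and C7.

As drawn, from left to right, this step is a ring closure of an acyl azomethine ylide to a 4-oxazoline.

At which level was this path located? The saddle point and the minima on both sides were optimised at B3LYP-D3(BJ)/def2-SVP. Each further level is a single point on those same geometries, with no new optimisation of its own.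

How high is the climb at each level, and how far apart do the numbers lie for this one saddle point? Throughout, energies are given in electronic energy at B3LYP-D3(BJ)/def2-SVP in the gas phase and a barrier is counted from the reactant at its lowest located minimum, unless something else is named.

The level of the geometries themselves carries a barrier of 8.9 kcal/mol at B3LYP-D3(BJ)/def2-SVP in the gas phase, in electronic energy, above the reactant at its lowest located minimum. One single point on these structures gives a barrier of 8.0 kcal/mol at B3LYP/6-31G(d)//B3LYP-D3(BJ)/def2-SVP in the gas phase, in electronic energy, above the reactant at its lowest located minimum. A second single point on them comes out with a barrier of 7.8 kcal/mol at ωB97X-D/6-311+G(d,p)//B3LYP-D3(BJ)/def2-SVP in the gas phase, in electronic energy, above the reactant at its lowest located minimum.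

What separates the two ends of the step? The geometries' own level assigns the closure a -3.7 kcal/mol reaction energy at B3LYP-D3(BJ)/def2-SVP in the gas phase, in electronic energy, between the reactant and the product, each at its lowest located minimum. The first single point yields a -5.7 kcal/mol reaction energy at B3LYP/6-31G(d)//B3LYP-D3(BJ)/def2-SVP in the gas phase, in electronic energy, between the reactant and the product, each at its lowest located minimum. The second single point yields a -8.0 kcal/mol reaction energy at ωB97X-D/6-311+G(d,p)//B3LYP-D3(BJ)/def2-SVP in the gas phase, in electronic energy, between the reactant and the product, each at its lowest located minimum.

Now back to the barrier: what shift does each single point bring, measured from the level of the geometries? Set against B3LYP-D3(BJ)/def2-SVP, B3LYP/6-31G(d)//B3LYP-D3(BJ)/def2-SVP moves the barrier, counted from the reactant at its lowest located minimum, by 0.9 kcal/mol: the two values count as about the same; both barriers are in electronic energy in the gas phase. For the second single point, set against B3LYP-D3(BJ)/def2-SVP, ωB97X-D/6-311+G(d,p)//B3LYP-D3(BJ)/def2-SVP lowers the barrier, counted from the reactant at its lowest located minimum, by 1.1 kcal/mol; both barriers are in electronic energy in the gas phase.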